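What happens to the barrier if the phenyl group on the nitrogen of this nitrone is swapped for an ethyl group?

Let us begin with what the drawing tells us. The phenyl member is `c1ccc([N+:9](=[CH2:6])[O-:5])cc1.N#C/[CH:4]=[CH:8]/C#N>>N#C[C@@H:4]1[CH2:6][N:9](c2ccccc2)[O:5][C@H:8]1C#N`. Its nitrone is `c1ccc([N+:9](=[CH2:6])[O-:5])cc1`: N9 carries the phenyl group, the oxygen O5 and the methylene end C6. The ethyl member starts from `CC[N+:9](=[CH2:6])[O-:5]`, with an ethyl group on N9 and every other atom in place. The partner in both is `N#C/[CH:4]=[CH:8]/C#N`, a carbon-carbon double bond with one cyano group on C4 and one on C8. Two bonds form, C6-C4 and O5-C8. C6-N9 and C4-C8 each drop to a single bond. The drawn product `N#C[C@@H:4]1[CH2:6][N:9](c2ccccc2)[O:5][C@H:8]1C#N` is a ring of five atoms that holds N9. The changed group sits on N9, an atom that takes up no new bond, and its neighbours C6 and O5 each take up one. C4 and C8 carry the same groups in both members.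

What would one expect from these structures? The forecaster reasoned that an alkene with two cyano groups would take electrons from the filled orbital of the nitrone. It reasoned that the barrier would depend on how electron-rich the nitrone was and on how much stabilisation it had to give up. An ethyl group was expected to act as an electron donor with no conjugation to lose. A phenyl ring would share its pi system with the nitrone in the reactant, and that sharing would weaken at the transition state. The forecaster concluded that the ethyl member should have the lower barrier. The forecaster judged what gap should separate the two members.

The setting, unless another is named: electronic energy, ωB97M-V/def2-TZVP//B3LYP-D3(BJ)/def2-SVP, the gas phase, with a barrier measured from the separated molecules. The blind forecast that the ethyl member would have the lower barrier does not hold: the barrier in electronic energy above the separated molecules at ωB97M-V/def2-TZVP//B3LYP-D3(BJ)/def2-SVP in the gas phase for the ethyl member, 6.1 kcal/mol, is higher than that for the phenyl member, 3.5 kcal/mol. On the size of the gap, the blind forecast of 2.5 kcal/mol for the gap by which the ethyl member would lie below the other, both barriers taken in electronic energy above the separated molecules at ωB97M-V/def2-TZVP//B3LYP-D3(BJ)/def2-SVP in the gas phase, came out 5.1 kcal/mol too large. Read across the pair, the barrier in electronic energy above the separated molecules at ωB97M-V/def2-TZVP//B3LYP-D3(BJ)/def2-SVP in the gas phase of the phenyl member lies 2.6 kcal/mol below that of the ethyl member.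

Now take each member's transition state in turn. The change sits on N9, and the bonds next to it are the ones to ask about: C6-C4 through C6, then O5-C8 through O5. By bond order is meant the Wiberg bond order in the IAO basis, by charge the IAO charge, at B3LYP-D3(BJ)/def2-SVP. With both members set beside each other at the saddle point, the two members are about the same in the mean share of their change in bond order that the two forming bonds have made, the charge on C6, the charge on O5, the charge on C4, the charge on C8 and the synchronicity, all at the transition state.

As for where the step ends, the calculation finds that the reaction energy in electronic energy between the separate, relaxed molecules of the two sides at ωB97M-V/def2-TZVP//B3LYP-D3(BJ)/def2-SVP in the gas phase for the phenyl member, -34.5 kcal/mol, is lower than that for the ethyl member, -31.6 kcal/mol. In the calculation's final comparison of the pair, the barrier in electronic energy above the separated molecules at B3LYP-D3(BJ)/def2-SVP in the gas phase for the phenyl member, -1.7 kcal/mol, is lower than that for the ethyl member, 1.9 kcal/mol.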